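A: Start with what is drawn: `O=[C:7]([CH2:4]C1CCCC1)[N-:5][Cl:1]>>O=[C:7]=[N:5][CH2:4]C1CCCC1.[Cl-:1]`. C7 carries the carbonyl oxygen, the methylene carbon C4 and the nitrogen N5. N5 bears the formal negative charge and the chlorine Cl1. The molecule also holds a saturated ring of five carbons.

B: Which bonds change?

A: C4-N5 forms, and C4-C7 and N5-Cl1 break. C7-N5 rises to a double bond. Chlorine leaves as chloride.

A: The step drawn here, read from left to right, is a Hofmann rearrangement of an N-haloamide anion to an isocyanate and a halide ion.

B: How high should the barrier be, judged from the structures alone?

A: The forecaster reasoned that the alkyl group would migrate with its electron pair toward a nitrogen losing chloride. It judged that a primary alkyl would be a modest migrator. It expected such a group to support partial positive charge on the migrating carbon less well than a branched or aryl group would. That should keep the barrier from being low. The forecaster thought that chloride would be a good leaving group and would be well solvated. It also reasoned that the anionic nitrogen would push the departure, and both effects should hold the barrier down.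

B: And the energy of the whole step?

A: The forecaster argued that a weak nitrogen-chlorine bond and a carbon-carbon single bond would give way to a strong carbon-nitrogen bond and a new cumulated pi system. It mistook the amide anion, whose charge is in fact shared between nitrogen and oxygen, for a localised one, and reasoned that the negative charge would pass from that anion onto a well-solvated chloride. Both changes should make the step strongly downhill.

B: Then to the calculation. Which barrier do we quote first?

A: The convention comes first: the level is ωB97M-V/def2-TZVP//B3LYP-D3(BJ)/ma-def2-SVP (with p functions on hydrogen) in a conductor-like polarizable continuum model of water and the energies are given in electronic energy, unless something else is named; a barrier is counted from the minimum at the reactant end of the path; the geometries were optimised in that medium too. The step faces a 21.0 kcal/mol barrier in electronic energy above the minimum at the reactant end of the path at ωB97M-V/def2-TZVP//B3LYP-D3(BJ)/ma-def2-SVP (with p functions on hydrogen) in a conductor-like polarizable continuum model of water. The blind forecast of 24.0 kcal/mol for the barrier in electronic energy above the minimum at the reactant end of the path at ωB97M-V/def2-TZVP//B3LYP-D3(BJ)/ma-def2-SVP (with p functions on hydrogen) in a conductor-like polarizable continuum model of water lies 3.0 kcal/mol over the calculated value.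

B: That is the bare electronic energy. What comes next?

A: The step then has a 19.5 kcal/mol barrier in electronic energy with zero-point energy above the minimum at the reactant end of the path at ωB97M-V/def2-TZVP//B3LYP-D3(BJ)/ma-def2-SVP (with p functions on hydrogen) in a conductor-like polarizable continuum model of water. Going from electronic energy to electronic energy with zero-point energy at B3LYP-D3(BJ)/ma-def2-SVP (with p functions on hydrogen) in a conductor-like polarizable continuum model of water lowers the barrier, counted from the minimum at the reactant end of the path, by 1.5 kcal/mol.

B: And enthalpy?

A: Enthalpy brings a 19.7 kcal/mol barrier in enthalpy above the minimum at the reactant end of the path at ωB97M-V/def2-TZVP//B3LYP-D3(BJ)/ma-def2-SVP (with p functions on hydrogen) in a conductor-like polarizable continuum model of water.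

B: What exactly is the free energy of activation?

A: The free energy of activation is the difference in free energy between the transition state and the reactant, the quantity on which a rate constant depends.

B: Its value for this step?

A: The calculation places a 19.3 kcal/mol barrier in free energy (harmonic, 1 atm) above the minimum at the reactant end of the path at ωB97M-V/def2-TZVP//B3LYP-D3(BJ)/ma-def2-SVP (with p functions on hydrogen) in a conductor-like polarizable continuum model of water on this saddle point. Going from electronic energy to free energy (harmonic, 1 atm) at B3LYP-D3(BJ)/ma-def2-SVP (with p functions on hydrogen) in a conductor-like polarizable continuum model of water lowers the barrier, counted from the minimum at the reactant end of the path, by 1.7 kcal/mol.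

B: What about the treatment of the low modes?

A: The treatment after Grimme yields a 19.3 kcal/mol barrier in free energy (low modes after Grimme, 1 atm) above the minimum at the reactant end of the path at ωB97M-V/def2-TZVP//B3LYP-D3(BJ)/ma-def2-SVP (with p functions on hydrogen) in a conductor-like polarizable continuum model of water.

B: And the standard state?

A: The harmonic treatment yields a 19.3 kcal/mol barrier in free energy (harmonic, 1 M) above the minimum at the reactant end of the path at ωB97M-V/def2-TZVP//B3LYP-D3(BJ)/ma-def2-SVP (with p functions on hydrogen) in a conductor-like polarizable continuum model of water, and the treatment after Grimme yields a 19.3 kcal/mol barrier in free energy (low modes after Grimme, 1 M) above the minimum at the reactant end of the path at ωB97M-V/def2-TZVP//B3LYP-D3(BJ)/ma-def2-SVP (with p functions on hydrogen) in a conductor-like polarizable continuum model of water.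

B: Where does the step lead?

A: The step has a reaction energy of -38.3 kcal/mol in electronic energy between the minima at the two ends of the path at ωB97M-V/def2-TZVP//B3LYP-D3(BJ)/ma-def2-SVP (with p functions on hydrogen) in a conductor-like polarizable continuum model of water. The path also carries a reaction energy of -45.7 kcal/mol in electronic energy between the minima at the two ends of the path at B3LYP-D3(BJ)/ma-def2-SVP (with p functions on hydrogen) in a conductor-like polarizable continuum model of water. The blind forecast of -40.0 kcal/mol for the reaction energy in electronic energy between the minima at the two ends of the path at ωB97M-V/def2-TZVP//B3LYP-D3(BJ)/ma-def2-SVP (with p functions on hydrogen) in a conductor-like polarizable continuum model of water lies 1.7 kcal/mol under the calculated value and counts as a hit.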